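`CC[S@:4]([CH2:1][CH3:2])=[N:3]C(=O)C(F)(F)F`

What can be read off the drawing? Sulfur S4 in `CC[S@:4]([CH2:1][CH3:2])=[N:3]C(=O)C(F)(F)F` carries two ethyl groups and a double bond to N3, and N3 bears a trifluoroacetyl group. One ethyl group supplies the reacting atoms: C1 sits on S4, and C2 next to it holds H2. The change as drawn is `CC[S@:4]([CH2:1][CH3:2])=[N:3]C(=O)C(F)(F)F>>[CH2:2]=[CH2:1].CC[S:4][NH:3]C(=O)C(F)(F)F`. One bond forms, H2-N3, and two break, H2-C2 and C1-S4, while C2-C1 rises to a double bond and S4-N3 drops to a single bond.

As drawn, from left to right, this step is a syn elimination of a sulfilimine over five centres, the nitrogen taking the beta hydrogen, giving an alkene and a sulfenamide.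

What would the structures lead one to expect? The forecaster reasoned that the trifluoroacetyl group would make N3 a weaker base and raise the cost of the proton transfer. It argued that trading the weak sulfur-nitrogen double bond for a strong bond from N3 to H2 and a carbon-carbon pi bond would be comfortable. The forecaster concluded that the nonlinear proton transfer in the cyclic transition state would keep a real barrier in place. The electronic reaction energy should come out downhill.

Before any number can mean something, its terms have to be fixed: unless the sentence names something else, read every energy as electronic energy at ωB97M-V/def2-TZVP on geometries from B3LYP-D3(BJ)/def2-SVP in the gas phase and every barrier as measured from the reactant at its lowest located minimum. How high, then, is the saddle point in bare electronic energy? The calculation gives a 36.8 kcal/mol barrier at ωB97M-V/def2-TZVP//B3LYP-D3(BJ)/def2-SVP in the gas phase, in electronic energy, above the reactant at its lowest located minimum.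

The blind forecast of 27.0 kcal/mol for the barrier in electronic energy above the reactant at its lowest located minimum at ωB97M-V/def2-TZVP//B3LYP-D3(BJ)/def2-SVP in the gas phase proved 9.8 kcal/mol too low.

Is that the only barrier worth quoting? The next kind of energy brings a 32.9 kcal/mol barrier at ωB97M-V/def2-TZVP//B3LYP-D3(BJ)/def2-SVP in the gas phase, in electronic energy with zero-point energy, above the reactant at its lowest located minimum. Enthalpy comes with a 32.7 kcal/mol barrier at ωB97M-V/def2-TZVP//B3LYP-D3(BJ)/def2-SVP in the gas phase, in enthalpy, above the reactant at its lowest located minimum.

And what is a free energy of activation? It is the height of the saddle point above the starting minimum once thermal motion is counted in at a stated temperature and standard state. Treated harmonically, the step has a 32.5 kcal/mol barrier at ωB97M-V/def2-TZVP//B3LYP-D3(BJ)/def2-SVP in the gas phase, in free energy (harmonic, 1 atm), above the reactant at its lowest located minimum. What of the low modes? Their treatment after Grimme yields a 32.8 kcal/mol barrier at ωB97M-V/def2-TZVP//B3LYP-D3(BJ)/def2-SVP in the gas phase, in free energy (low modes after Grimme, 1 atm), above the reactant at its lowest located minimum.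

Does the standard state enter? The harmonic route now yields a 32.5 kcal/mol barrier at ωB97M-V/def2-TZVP//B3LYP-D3(BJ)/def2-SVP in the gas phase, in free energy (harmonic, 1 M), above the reactant at its lowest located minimum. The Grimme route yields a 32.8 kcal/mol barrier at ωB97M-V/def2-TZVP//B3LYP-D3(BJ)/def2-SVP in the gas phase, in free energy (low modes after Grimme, 1 M), above the reactant at its lowest located minimum.

One question remains about the barrier: where does the count start? So far the zero has been the reactant at its lowest located minimum. The minimum at the reactant end of the path is a second zero, and the climb from it comes to a 34.7 kcal/mol barrier at ωB97M-V/def2-TZVP//B3LYP-D3(BJ)/def2-SVP in the gas phase, in electronic energy, above the minimum at the reactant end of the path.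

Where does the step lead?

The blind forecast of -4.0 kcal/mol for the reaction energy in electronic energy between the separate, relaxed molecules of the two sides at ωB97M-V/def2-TZVP//B3LYP-D3(BJ)/def2-SVP in the gas phase proved 10.9 kcal/mol too low.

The step has a 6.9 kcal/mol reaction energy at ωB97M-V/def2-TZVP//B3LYP-D3(BJ)/def2-SVP in the gas phase, in electronic energy, between the separate, relaxed molecules of the two sides.

It also has a 0.9 kcal/mol reaction energy at ωB97M-V/def2-TZVP//B3LYP-D3(BJ)/def2-SVP in the gas phase, in electronic energy, between the minima at the two ends of the path.

The geometry method gives a -5.2 kcal/mol reaction energy at B3LYP-D3(BJ)/def2-SVP in the gas phase, in electronic energy, between the minima at the two ends of the path.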